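`O=C[C:6]1=[CH:8][C@H:5](c2ccccc2)[N:7]=[N:4][CH2:1]1>>O=C[C:6](/[CH:8]=[CH:5]/c1ccccc1)=[CH2:1].[N:7]#[N:4]` and `N#CC[C:6]1=[CH:8][C@@H:5](c2ccccc2)[N:7]=[N:4][CH2:1]1>>N#CC[C:6](/[CH:8]=[CH:5]/c1ccccc1)=[CH2:1].[N:7]#[N:4]`.

Read from left to right, both reactions drawn here are of one class: each is a retro-Diels-Alder loss of dinitrogen from a 3,6-dihydropyridazine to a diene.

Both reactions start from the same ring skeleton and take it apart the same way. The ring has six atoms, four carbons and two nitrogens, and it holds one nitrogen-nitrogen double bond and one carbon-carbon double bond. Going round it, C1 is a ring methylene bonded to N4, N4 is double-bonded to N7, and N7 is bonded to C5, which carries a phenyl group and one hydrogen. C5 is bonded to C8, a ring carbon with one hydrogen, C8 is double-bonded to C6, and C6 closes the ring back to C1. Two bonds break, C5-N7 and C1-N4, and no bond forms between atoms that were apart. The remaining change is a shift of bonding: C8-C6 drops to a single bond, C5-C8 rises to a double bond, C6-C1 rises to a double bond, and N4-N7 rises to a triple bond. The one group that is changed sits on C6. In the formyl member it is an aldehyde group joined through its carbon, and in the cyanomethyl member it is a methylene carrying a cyano group. C6 loses no bond partner, and it stands next to C1, the atom that loses N4. Each member gives two products: dinitrogen from N4 and N7, and an open-chain diene with C1 as its terminal methylene, the changed group on C6, and the phenyl group on C5, with the C5-C8 double bond drawn trans.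

The level B3LYP-D3(BJ)/def2-SVP and the gas phase hold for every barrier here; two barriers that lie 1.0 kcal/mol or less apart count as too close to call; either member's barrier starts from the reactant at its lowest located minimum; one set of geometries, from B3LYP-D3(BJ)/def2-SVP, serves both kinds of energy, and the harmonic frequencies come from there too; a zero-point-corrected energy holds the electronic energy and the zero-point energy of the harmonic vibrations.

The formyl member's barrier stands at 4.4 kcal/mol and the cyanomethyl member's at 7.5 kcal/mol in electronic energy; the gap is 3.1 kcal/mol, and the lower barrier is the formyl member's.

In the zero-point-corrected energy the calculation gives 2.7 kcal/mol for the formyl member and 5.6 kcal/mol for the cyanomethyl member, a gap of 2.9 kcal/mol with the formyl member as the lower.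

With the change of the kind of energy the formyl member's barrier moves by -1.7 kcal/mol and the cyanomethyl member's by -1.9 kcal/mol; the gap between the two, counted as the cyanomethyl member's barrier less the formyl member's, changes from +3.1 kcal/mol to +2.9 kcal/mol, by 0.2 kcal/mol.

Taking the counted pairs of the class together, 315 pairs of 253 reactions, the median size of a barrier's move is 1.8 kcal/mol, that of a gap's move 0.1 kcal/mol; 0.3 kcal/mol or less holds for eight of ten gaps; among the 144 pairs with a called gap in electronic energy the order is the same in the zero-point-corrected energy for 131, the other way round for none and too close to call for 13; this pair is among those counted.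

Should a further pair of this class come up, what the gap is in electronic energy serves as the estimate in the zero-point-corrected energy, and 0.3 kcal/mol is what eight of ten keep within; a single barrier is another matter: its median move, 1.8 kcal/mol, is at least twice the gap's, 0.1 kcal/mol; none of these numbers says how accurate the harmonic treatment is.

Here the gap moves by 0.2 kcal/mol and so lies within the 0.3 kcal/mol that eight of ten keep; the order of the two holds, with the formyl member the lower in electronic energy as in the zero-point-corrected energy.

How often such an estimate holds was counted on some computed cases of the class; for further cases it may hold less often.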